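`C/[C:6](c1c(F)c(F)c(F)c(F)c1F)=[S+:1]\[O-:3].C[C:9]#[C:7]Br`

Let us begin at the board with what stays the same in both reactions. The partner is `C[C:9]#[C:7]Br`, with a methyl group on C9 and a bromine on C7. The other molecule always carries the same three-atom unit: C6 double-bonded to a positively charged sulfur, S1, and S1 bound to a negatively charged oxygen, O3. C6 also bears a methyl group in both reactions. Here is the first of the two reactions, with its atoms labelled: `C/[C:6](c1c(F)c(F)c(F)c(F)c1F)=[S+:1]\[O-:3].C[C:9]#[C:7]Br>>C[C@@:6]1(c2c(F)c(F)c(F)c(F)c2F)[S:1][O:3][C:9](C)=[C:7]1Br`. Let us read it from left to right. C6-C7 forms and O3-C9 forms, and C6-S1 drops to a single bond. C7-C9 is drawn triple on the left and double on the right. The new ring has five atoms: C6, S1, O3, C9 and C7.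

Now the one change. In the reaction on the board, C6 carries a pentafluorophenyl group. In the second reaction, starting from `CCC(=O)/[C:6](C)=[S+:1]/[O-:3]`, a propanoyl group stands in that place, joined to C6 through its carbonyl carbon. The change therefore sits directly on an atom that gains a bond. What does this swap do to the barrier? In which direction does it go, and by how much? What happens at the transition state to the two new bonds?

Before any energy goes on the board, we fix our convention: unless something else is named, barriers are counted from the separated molecules and given in electronic energy, in the gas phase, at ωB97M-V/def2-TZVP//B3LYP-D3(BJ)/def2-SVP. In the calculation, going from the pentafluorophenyl member to the propanoyl member raises the barrier in electronic energy above the separated molecules at ωB97M-V/def2-TZVP//B3LYP-D3(BJ)/def2-SVP in the gas phase by 1.4 kcal/mol, from 21.8 kcal/mol to 23.2 kcal/mol.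

Next we take the two transition states one at a time, and we fix our terms for them as well: by bond order is meant the Wiberg bond order in the IAO basis, by charge the IAO charge, at B3LYP-D3(BJ)/def2-SVP. Looking at the two optimised structures, the transition state is early in both members.

The varied group stands on C6. The bond to ask about now is C6-C7. How long is it in each member? C6-C7 at the transition state of the pentafluorophenyl member, 2.29 Å, is longer than that bond at the transition state of the propanoyl member, 2.25 Å.

Now we move across the ring to O3-C9, the other new bond, and to the charges on the atoms around it. The two members are about the same in the O3-C9 distance, the charge on O3, the charge on C7 and the charge on C9, all at the transition state.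

We come back to C6, the atom that carries the change. What charge sits on it in each member? The charge on C6 at the transition state of the propanoyl member, -0.15 e, is more negative than that at the transition state of the pentafluorophenyl member, -0.11 e.

Where does each reaction end, once the ring of five atoms has closed and the product has relaxed? The reaction energy in electronic energy between the separate, relaxed molecules of the two sides at ωB97M-V/def2-TZVP//B3LYP-D3(BJ)/def2-SVP in the gas phase for the pentafluorophenyl member, -53.6 kcal/mol, is higher than that for the propanoyl member, -56.4 kcal/mol.

Finally we put a second pair of barriers on the board, from the method that gave us the geometries: the barrier in electronic energy above the separated molecules at B3LYP-D3(BJ)/def2-SVP in the gas phase for the pentafluorophenyl member, 11.8 kcal/mol, is lower than that for the propanoyl member, 13.4 kcal/mol.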